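Take the drawing first, before any energy: `CCC(=O)C1CC[C:6](=[O+:1][O-:7])[CH2:4]C1>>CCC(=O)[C@H]1CC[C:6]([O:1][OH:7])=[CH:4]C1`. The molecule on the left has a six-membered carbon ring. One ring atom, C6, carries the carbonyl oxide, with a formal positive charge on O1 and a formal negative charge on the end oxygen, O7. Next to C6 in the ring stands C4, a methylene carbon, and H4 is one of its two hydrogens. The ring carbon opposite C6 bears the propanoyl group, and that group holds none of the atoms with labels. Reading across the arrow, H4-O7 forms and H4-C4 breaks. C4-C6 rises to a double bond, and C6-O1 drops to a single bond.

As drawn, from left to right, this step is a 1,4-shift of a hydrogen from the syn alkyl group of a carbonyl oxide to its end oxygen.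

A sceptic now asks what "the barrier" of this step means. From which point is it counted? At which level of theory? In which medium? How high is the saddle point under each choice? A figure needs its terms stated: what follows is electronic energy at ωB97M-V/def2-TZVP on geometries from B3LYP-D3(BJ)/def2-SVP in the gas phase, with each barrier counted from the reactant at its lowest located minimum, wherever nothing else is named.

For the passage of H4 the calculation finds a 14.4 kcal/mol barrier above the reactant at its lowest located minimum, in electronic energy at ωB97M-V/def2-TZVP//B3LYP-D3(BJ)/def2-SVP in the gas phase. Where else can the count start? The path has a minimum at its reactant end, a starting point of its own. From there comes a 14.5 kcal/mol barrier above the minimum at the reactant end of the path, in electronic energy at ωB97M-V/def2-TZVP//B3LYP-D3(BJ)/def2-SVP in the gas phase.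

What happens to the figure when the geometries stay and the level of theory changes? On the geometries optimised at B3LYP-D3(BJ)/def2-SVP, the saddle point's and those of the minima on both sides, the barrier in electronic energy above the reactant at its lowest located minimum in the gas phase comes to 15.8 kcal/mol at B3LYP-D3(BJ)/def2-SVP, 17.1 kcal/mol at B3LYP/6-31G(d), 16.6 kcal/mol at B3LYP-D3(BJ)/def2-TZVP, 15.4 kcal/mol at M06-2X/def2-TZVP and 14.4 kcal/mol at ωB97M-V/def2-TZVP. How does each level stand against the one that supplied the geometries? Three shifts need checking, one at a time. For the first, set against B3LYP-D3(BJ)/def2-SVP, B3LYP/6-31G(d)//B3LYP-D3(BJ)/def2-SVP raises the barrier, counted from the reactant at its lowest located minimum, by 1.3 kcal/mol; both barriers are in electronic energy in the gas phase. For the second, set against B3LYP-D3(BJ)/def2-SVP, B3LYP-D3(BJ)/def2-TZVP//B3LYP-D3(BJ)/def2-SVP moves the barrier, counted from the reactant at its lowest located minimum, by 0.8 kcal/mol: the two values count as about the same; both barriers are in electronic energy in the gas phase. For the third, set against B3LYP-D3(BJ)/def2-SVP, M06-2X/def2-TZVP//B3LYP-D3(BJ)/def2-SVP moves the barrier, counted from the reactant at its lowest located minimum, by 0.4 kcal/mol: the two values count as about the same; both barriers are in electronic energy in the gas phase.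

The medium remains to be tested. Four continuum treatments address it, two for each of two solvents. Going from the gas phase to a conductor-like polarizable continuum model of acetonitrile at B3LYP-D3(BJ)/def2-SVP, in electronic energy, raises the barrier, counted from the reactant at its lowest located minimum, by 2.5 kcal/mol. With the other model of that solvent, going from the gas phase to the SMD (solvation model based on density) continuum model of acetonitrile at B3LYP-D3(BJ)/def2-SVP, in electronic energy, raises the barrier, counted from the reactant at its lowest located minimum, by 1.9 kcal/mol. Turning to the second solvent, going from the gas phase to a conductor-like polarizable continuum model of toluene at B3LYP-D3(BJ)/def2-SVP, in electronic energy, raises the barrier, counted from the reactant at its lowest located minimum, by 1.2 kcal/mol. Its other model is the final check: going from the gas phase to the SMD (solvation model based on density) continuum model of toluene at B3LYP-D3(BJ)/def2-SVP, in electronic energy, moves the barrier, counted from the reactant at its lowest located minimum, by 0.7 kcal/mol: the two values count as about the same.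

Where does the step lead once the saddle point is passed? The step has a reaction energy that comes to -18.7 kcal/mol between the minima at the two ends of the path, in electronic energy at B3LYP-D3(BJ)/def2-SVP in the gas phase. The step also has a reaction energy that comes to -21.1 kcal/mol between the minima at the two ends of the path, in electronic energy at ωB97M-V/def2-TZVP//B3LYP-D3(BJ)/def2-SVP in the gas phase.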